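The reaction as drawn is `CO[c:9]1[cH:8][cH:6]o[cH:3]1.COC(=O)OC[CH:1]=[O:5]>>COC(=O)OC[C@@H:1]1[C@H:3]2O[C@H:6]([CH:8]=[C:9]2OC)[O:5]1`. On the left, `CO[c:9]1[cH:8][cH:6]o[cH:3]1` is a ring of five atoms with one oxygen in it. C3 and C6 are the two carbons bonded to that oxygen. C3 has C9 as its neighbour, and C9 carries the methoxy group. The other partner, `COC(=O)OC[CH:1]=[O:5]`, is an aldehyde: C1 is double-bonded to O5, and C1 also carries a methylene that leads through an oxygen to the carbonate group.

As drawn, from left to right, this step is a hetero-Diels-Alder reaction of a diene with a heterodienophile.

Two bonds form: C3-C1 and C6-O5. C1-O5 drops to a single bond, and C9-C8 rises to a double bond. In the product the old ring oxygen bridges C3 and C6. At the transition state the reacting atoms form a ring of six atoms, on an endo path.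

The forecaster reasoned that the furan ring would have to give up a stabilisation of its own. An aldehyde should also be a reluctant partner, since its strong carbon-oxygen double bond would be traded for a single bond in a bridged frame. The forecaster thought the methoxy group on C9 would lower the barrier. The carbonate group should make C1 slightly more electrophilic and help a little. The forecaster reasoned that the new bonds would barely make up for what the ring and the carbonyl would give up.

To put a figure on the climb, unless something else is named, an energy here is an electronic energy at ωB97M-V/def2-TZVP on geometries from B3LYP-D3(BJ)/def2-SVP in the gas phase and a barrier is counted from the separated molecules. The calculation gives a barrier of 14.6 kcal/mol in electronic energy above the separated molecules at ωB97M-V/def2-TZVP//B3LYP-D3(BJ)/def2-SVP in the gas phase. The blind forecast of 23.0 kcal/mol for the barrier in electronic energy above the separated molecules at ωB97M-V/def2-TZVP//B3LYP-D3(BJ)/def2-SVP in the gas phase came out 8.4 kcal/mol too high.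

That figure is one of several for the same saddle point. The two partners can also start out sitting together as a complex, a starting point of its own. From there the climb comes to a barrier of 17.9 kcal/mol in electronic energy above the complex of the two partners at ωB97M-V/def2-TZVP//B3LYP-D3(BJ)/def2-SVP in the gas phase. Counted from the complex of the two partners the barrier in electronic energy at B3LYP-D3(BJ)/def2-SVP in the gas phase is 7.6 kcal/mol higher than counted from the separated molecules. The depth of the complex is no sharp number here: in a double-zeta basis close partners borrow each other's basis functions, and that lowers both the complex and the transition state by a few kcal/mol against the separated molecules.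

Next, keep the structures fixed and change the method. On the geometries optimised at B3LYP-D3(BJ)/def2-SVP, the saddle point's and those of the minima on both sides, the barrier in electronic energy above the separated molecules in the gas phase comes to 9.8 kcal/mol at B3LYP-D3(BJ)/def2-SVP, 10.2 kcal/mol at M06-2X/6-31G(d), 11.7 kcal/mol at ωB97X-D/def2-SVP and 14.6 kcal/mol at ωB97M-V/def2-TZVP. Set against the starting method, the first alternative is easy to state: in electronic energy in the gas phase, the change from B3LYP-D3(BJ)/def2-SVP to M06-2X/6-31G(d)//B3LYP-D3(BJ)/def2-SVP moves the barrier, counted from the separated molecules, by 0.4 kcal/mol: the two values count as about the same. The other one reads differently: in electronic energy in the gas phase, the change from B3LYP-D3(BJ)/def2-SVP to ωB97X-D/def2-SVP//B3LYP-D3(BJ)/def2-SVP raises the barrier, counted from the separated molecules, by 1.9 kcal/mol.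

Solvent comes last. Going from the gas phase to a conductor-like polarizable continuum model of toluene at B3LYP-D3(BJ)/def2-SVP, in electronic energy, raises the barrier, counted from the separated molecules, by 1.6 kcal/mol, and going from the gas phase to the SMD (solvation model based on density) continuum model of toluene at B3LYP-D3(BJ)/def2-SVP, in electronic energy, raises the barrier, counted from the separated molecules, by 1.8 kcal/mol. Then the other solvent. Going from the gas phase to a conductor-like polarizable continuum model of acetonitrile at B3LYP-D3(BJ)/def2-SVP, in electronic energy, raises the barrier, counted from the separated molecules, by 2.9 kcal/mol, and going from the gas phase to the SMD (solvation model based on density) continuum model of acetonitrile at B3LYP-D3(BJ)/def2-SVP, in electronic energy, raises the barrier, counted from the separated molecules, by 3.0 kcal/mol.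

That leaves where the step leads. The path has a -1.7 kcal/mol reaction energy in electronic energy between the minima at the two ends of the path at ωB97M-V/def2-TZVP//B3LYP-D3(BJ)/def2-SVP in the gas phase. The starting method has a 4.4 kcal/mol reaction energy in electronic energy between the minima at the two ends of the path at B3LYP-D3(BJ)/def2-SVP in the gas phase. The two sides show a -7.4 kcal/mol reaction energy in electronic energy between the separate, relaxed molecules of the two sides at ωB97M-V/def2-TZVP//B3LYP-D3(BJ)/def2-SVP in the gas phase. For the energy of the whole step, the blind forecast of -4.0 kcal/mol for the reaction energy in electronic energy between the separate, relaxed molecules of the two sides at ωB97M-V/def2-TZVP//B3LYP-D3(BJ)/def2-SVP in the gas phase came out 3.4 kcal/mol too high.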